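Start with what is drawn: `Br[C:8]([CH:3]=[CH2:9])=[CH2:5].C1COC(C[CH:6]=[O:4])O1>>Br[C:8]1=[CH:3][CH2:9][O:4][C@H:6](CC2OCCO2)[CH2:5]1`. C8 bears the bromine, and its neighbour C3 carries a single hydrogen. C5 and C9 are methylene ends. The aldehyde carbon C6 carries one hydrogen and a methylene link that leads to the dioxolane ring. Two bonds form, C5-C6 and C9-O4. C8-C3 rises to a double bond, while C5-C8, C3-C9 and C6-O4 each drops to a single bond. The product is a six-membered ring that holds one oxygen.

As drawn, from left to right, this step is a hetero-Diels-Alder reaction of a diene with a heterodienophile.

What has to be known first is how hard this climb is. The forecaster reasoned that an aldehyde with a saturated substituent would be a poor partner for a plain diene in the absence of an acid. It reasoned that the bromine on C8 would do little for the electronic match. An uncatalysed step should then face a climb above that of a carbon-only cycloaddition with an activated alkene. For the end of the path, a new carbon-oxygen single bond should pay for the lost carbonyl double bond. The forecaster reasoned that the strength of that double bond would leave the step less downhill than an all-carbon cycloaddition.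

Before any number, what is being counted? The setting, unless another is named: electronic energy, ωB97M-V/def2-TZVP//B3LYP-D3(BJ)/def2-SVP, the gas phase, with a barrier measured from the separated molecules. The transition state computed for this step is the endo one. The calculation finds a barrier that comes to 24.5 kcal/mol in electronic energy above the separated molecules at ωB97M-V/def2-TZVP//B3LYP-D3(BJ)/def2-SVP in the gas phase. The blind forecast of 28.0 kcal/mol for the barrier in electronic energy above the separated molecules at ωB97M-V/def2-TZVP//B3LYP-D3(BJ)/def2-SVP in the gas phase came out 3.5 kcal/mol too high.

Does the bare electronic energy settle the question? The first correction yields a barrier that comes to 26.6 kcal/mol in electronic energy with zero-point energy above the separated molecules at ωB97M-V/def2-TZVP//B3LYP-D3(BJ)/def2-SVP in the gas phase. The enthalpy of activation is the heat that must go in, at constant pressure, to take the starting molecules to the saddle point. Here the answer is a barrier that comes to 25.6 kcal/mol in enthalpy above the separated molecules at ωB97M-V/def2-TZVP//B3LYP-D3(BJ)/def2-SVP in the gas phase. What of free energy? The harmonic treatment brings a barrier that comes to 40.9 kcal/mol in free energy (harmonic, 1 atm) above the separated molecules at ωB97M-V/def2-TZVP//B3LYP-D3(BJ)/def2-SVP in the gas phase. Does the handling of the soft vibrations matter? The next entry is a barrier that comes to 41.5 kcal/mol in free energy (low modes after Grimme, 1 atm) above the separated molecules at ωB97M-V/def2-TZVP//B3LYP-D3(BJ)/def2-SVP in the gas phase. And the standard state? One more change of convention leaves a barrier that comes to 39.6 kcal/mol in free energy (low modes after Grimme, 1 M) above the separated molecules at ωB97M-V/def2-TZVP//B3LYP-D3(BJ)/def2-SVP in the gas phase.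

From where should the count begin? The two partners can first settle into a complex, and that minimum is a second zero. Electronic energy from there yields a barrier that comes to 28.2 kcal/mol in electronic energy above the complex of the two partners at ωB97M-V/def2-TZVP//B3LYP-D3(BJ)/def2-SVP in the gas phase. The same zero, with the soft vibrations handled as before, yields a barrier that comes to 32.6 kcal/mol in free energy (low modes after Grimme, 1 atm) above the complex of the two partners at ωB97M-V/def2-TZVP//B3LYP-D3(BJ)/def2-SVP in the gas phase.

Where does the step lead? The two sides show a -28.6 kcal/mol reaction energy in electronic energy between the separate, relaxed molecules of the two sides at ωB97M-V/def2-TZVP//B3LYP-D3(BJ)/def2-SVP in the gas phase. The path shows a -24.1 kcal/mol reaction energy in electronic energy between the minima at the two ends of the path at ωB97M-V/def2-TZVP//B3LYP-D3(BJ)/def2-SVP in the gas phase. The geometry method shows a -21.8 kcal/mol reaction energy in electronic energy between the minima at the two ends of the path at B3LYP-D3(BJ)/def2-SVP in the gas phase. The blind forecast of -23.0 kcal/mol for the reaction energy in electronic energy between the separate, relaxed molecules of the two sides at ωB97M-V/def2-TZVP//B3LYP-D3(BJ)/def2-SVP in the gas phase came out 5.6 kcal/mol too high.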